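`COC(=O)C[C:8](C)(C)[C:6](=[O:5])[N-:7][Br:9]`

Look at the nitrogen first. N7 carries the bromine Br9 and the negative charge, and its other neighbour is the carbonyl carbon C6, double-bonded to O5. C6 in turn hangs on C8, a carbon with two methyl groups and a methylene group that leads to a methyl ester. The step as drawn is `COC(=O)C[C:8](C)(C)[C:6](=[O:5])[N-:7][Br:9]>>COC(=O)C[C:8](C)(C)[N:7]=[C:6]=[O:5].[Br-:9]`. Reading across the arrow, C8-N7 forms, C8-C6 breaks, N7-Br9 breaks, and C6-N7 rises to a double bond. So C8 moves from C6 to N7, and the bromine leaves as bromide. The step drawn here, read from left to right, is a Hofmann rearrangement of an N-haloamide anion to an isocyanate and a halide ion.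

Anyone quoting a barrier for this faces some open questions. How high is the climb from the anion to the saddle point? Does that figure move when zero-point energy, enthalpy or free energy takes the place of the bare electronic energy? And how far does it move when another method supplies the energy for the same structures?

To keep the bookkeeping straight, here the level is ωB97M-V/def2-TZVP//B3LYP-D3(BJ)/ma-def2-SVP (with p functions on hydrogen) in a conductor-like polarizable continuum model of water, energies are told in electronic energy and a barrier is measured from the minimum at the reactant end of the path, save where something else is named; the geometries were optimised in that medium too. The anion faces a 20.0 kcal/mol barrier at ωB97M-V/def2-TZVP//B3LYP-D3(BJ)/ma-def2-SVP (with p functions on hydrogen) in a conductor-like polarizable continuum model of water, in electronic energy, above the minimum at the reactant end of the path.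

Zero-point energy is the vibrational energy that a molecule keeps even at absolute zero. Counting it in, the step has an 18.4 kcal/mol barrier at ωB97M-V/def2-TZVP//B3LYP-D3(BJ)/ma-def2-SVP (with p functions on hydrogen) in a conductor-like polarizable continuum model of water, in electronic energy with zero-point energy, above the minimum at the reactant end of the path. Moving on to enthalpy, the step carries an 18.7 kcal/mol barrier at ωB97M-V/def2-TZVP//B3LYP-D3(BJ)/ma-def2-SVP (with p functions on hydrogen) in a conductor-like polarizable continuum model of water, in enthalpy, above the minimum at the reactant end of the path. Free energy comes next, and the calculation places a 17.9 kcal/mol barrier at ωB97M-V/def2-TZVP//B3LYP-D3(BJ)/ma-def2-SVP (with p functions on hydrogen) in a conductor-like polarizable continuum model of water, in free energy (harmonic, 1 atm), above the minimum at the reactant end of the path on the step. The handling of the low modes is a further choice, and the Grimme treatment gives an 18.0 kcal/mol barrier at ωB97M-V/def2-TZVP//B3LYP-D3(BJ)/ma-def2-SVP (with p functions on hydrogen) in a conductor-like polarizable continuum model of water, in free energy (low modes after Grimme, 1 atm), above the minimum at the reactant end of the path. The standard state is the last choice on this walk. The other standard state gives a 17.9 kcal/mol barrier at ωB97M-V/def2-TZVP//B3LYP-D3(BJ)/ma-def2-SVP (with p functions on hydrogen) in a conductor-like polarizable continuum model of water, in free energy (harmonic, 1 M), above the minimum at the reactant end of the path, and with the Grimme low modes an 18.0 kcal/mol barrier at ωB97M-V/def2-TZVP//B3LYP-D3(BJ)/ma-def2-SVP (with p functions on hydrogen) in a conductor-like polarizable continuum model of water, in free energy (low modes after Grimme, 1 M), above the minimum at the reactant end of the path.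

The walk can be repeated at the level that supplied the structures, this time as shifts. Starting again from zero-point energy, at B3LYP-D3(BJ)/ma-def2-SVP (with p functions on hydrogen) in a conductor-like polarizable continuum model of water, electronic energy with zero-point energy in place of electronic energy lowers the barrier, counted from the minimum at the reactant end of the path, by 1.6 kcal/mol. For the enthalpy, at B3LYP-D3(BJ)/ma-def2-SVP (with p functions on hydrogen) in a conductor-like polarizable continuum model of water, enthalpy in place of electronic energy lowers the barrier, counted from the minimum at the reactant end of the path, by 1.3 kcal/mol. For the harmonic free energy, at B3LYP-D3(BJ)/ma-def2-SVP (with p functions on hydrogen) in a conductor-like polarizable continuum model of water, free energy (harmonic, 1 atm) in place of electronic energy lowers the barrier, counted from the minimum at the reactant end of the path, by 2.1 kcal/mol. With the Grimme low modes, at B3LYP-D3(BJ)/ma-def2-SVP (with p functions on hydrogen) in a conductor-like polarizable continuum model of water, free energy (low modes after Grimme, 1 atm) in place of electronic energy lowers the barrier, counted from the minimum at the reactant end of the path, by 2.0 kcal/mol.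

How far does the number move when the method for the energy changes and the structures stay put? With the saddle point and the minima on both sides kept as optimised at B3LYP-D3(BJ)/ma-def2-SVP (with p functions on hydrogen), the barrier in electronic energy above the minimum at the reactant end of the path in a conductor-like polarizable continuum model of water comes to 14.8 kcal/mol at B3LYP-D3(BJ)/ma-def2-SVP (with p functions on hydrogen), 13.5 kcal/mol at B3LYP-D3(BJ)/def2-TZVP, 17.4 kcal/mol at PBE0-D3(BJ)/def2-TZVP, 19.3 kcal/mol at ωB97X-D/def2-TZVP and 20.0 kcal/mol at ωB97M-V/def2-TZVP.

The step ends at the isocyanate and the bromide ion. The path shows a -46.4 kcal/mol reaction energy at B3LYP-D3(BJ)/ma-def2-SVP (with p functions on hydrogen) in a conductor-like polarizable continuum model of water, in electronic energy, between the minima at the two ends of the path. The calculation also has a -43.3 kcal/mol reaction energy at ωB97M-V/def2-TZVP//B3LYP-D3(BJ)/ma-def2-SVP (with p functions on hydrogen) in a conductor-like polarizable continuum model of water, in electronic energy, between the minima at the two ends of the path.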